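The forecaster thought first of an intramolecular alkyl migration on seeing `O[C:2]#[C:8][NH:4][CH2:6][CH2:5]O` and `[H]/[O+]=[C:2](/[C-:8]=[NH+:4]\[CH2-:6])[CH2:5]O`. As drawn, the hydroxymethyl carbon C5 leaves C6, so that C5-C6 breaks, and it attaches to the hydroxyl-bearing alkyne carbon C2, so that C5-C2 forms. C6 and C2 are not neighbours in the reactant: N4 and C8 stand between them. The forecaster pictured C5 bridging the two termini at the saddle point. The forecaster reasoned that the bond to be given up is a plain single bond between two saturated carbons. It reasoned, mistakenly, that only the adjacent nitrogen could take up the electron pair left on C6, and that the nitrogen would have to build up positive charge to do so; in fact this nitrogen has a full octet and turns positive by donating its own lone pair, not by accepting a pair. The forecaster argued that the hydroxyl group would push electron density toward C2, so that C2 should make a poor acceptor for the migrating carbon, but this premise is probably mistaken, as a hydroxyl on C2 pushes π density mainly to the far carbon, C8. The forecaster concluded that the product should lie high above the reactant, and that the transition state should therefore be late. It expected the new contact to be already rather short there, while the old bond would be stretched beyond its usual length. A very high barrier was expected on the same reasoning.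

The geometry comes before any energy. In the optimised reactant the bond to be given up appears as C5-C6 measuring 1.53 Å at the reactant end of the path. At the saddle point the calculation finds C5-C2 measuring 2.21 Å at the transition state. On this distance, the forecast of 2.05 Å for C5-C2 is 0.16 Å shorter than the calculated value. The other contact of the migrating carbon is C5-C6 measuring 2.25 Å. The forecast of 2.20 Å for C5-C6 is 0.05 Å shorter than the calculated value and counts as a hit. The stationary point carries a single imaginary frequency of 528i cm-1.

How far have the two bonds come at this geometry? For what follows, by bond order is meant the Wiberg bond order in the IAO basis, by charge the IAO charge, at B3LYP-D3(BJ)/def2-SVP. The computed structure has C5-C2 with a bond order of 0.38 at the transition state and C5-C6 with a bond order of 0.43. In terms of progress, C5-C2 has covered 39% of the way to its product bond order, and C5-C6 has covered 58% of the way to its product bond order. As a summary measure, the two forming and breaking bonds have made 49% of their change in bond order on average. Regarding the position of the saddle point along the path, the blind forecast that the transition state would be late does not hold: this is a central transition state.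

The remaining question is the height of the climb. A word on convention: energies are given in electronic energy at ωB97M-V/def2-TZVP//B3LYP-D3(BJ)/def2-SVP in the gas phase, unless something else is named, and a barrier is counted from the minimum at the reactant end of the path. The product end of the path stands at a reaction energy of 20.1 kcal/mol in electronic energy between the minima at the two ends of the path at ωB97M-V/def2-TZVP//B3LYP-D3(BJ)/def2-SVP in the gas phase. For the migration itself the computation yields a 75.6 kcal/mol barrier in electronic energy above the minimum at the reactant end of the path at ωB97M-V/def2-TZVP//B3LYP-D3(BJ)/def2-SVP in the gas phase. Against that number, the blind forecast of 62.0 kcal/mol for the barrier in electronic energy above the minimum at the reactant end of the path at ωB97M-V/def2-TZVP//B3LYP-D3(BJ)/def2-SVP in the gas phase lies 13.6 kcal/mol under the calculated value.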